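Let us begin with what the forecaster had on the board: the two structures, the bonds that change, the level, the medium and the question. It had no number from the calculation. We draw the same thing: `C/[N:3]=[CH:1]/[CH:6]=[CH:2]\[O:4][C:8](=O)CC#N>>C[N:3](/[CH:1]=[CH:6]\[CH:2]=[O:4])[C:8](=O)CC#N`.

As drawn, from left to right, this step is a 1,5-shift of an acyl group from oxygen to nitrogen.

Reading the left side, N3 carries a methyl group and is double-bonded to C1. C1 is joined to C6, C6 is double-bonded to C2, and C2 holds O4. O4 is bonded to C8, the carbonyl carbon of the acyl group, and C8 also bears a methylene carbon that carries the cyano group. On the right, N3-C8 forms and O4-C8 breaks. N3-C1 drops to a single bond, C1-C6 rises to a double bond, C6-C2 drops to a single bond, and C2-O4 rises to a double bond. The chain now ends in an aldehyde group, and N3 belongs to an amide.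

What should such a step cost, and what should its saddle point look like? The forecaster pictured the lone pair on N3 swinging toward C8 in one cyclic migration, with no discrete intermediate. The forecaster reasoned that the cyano group should make C8 a good electrophile. It reasoned that the enol oxygen should leave readily, since its developing charge would pass straight into the new aldehyde carbonyl. The forecaster expected a clear energy gain from trading an enol ester for an amide, and it thought that this drive should keep the barrier down. Against that, the forecaster argued that a neutral imine nitrogen should be only a middling nucleophile and that the carbonyl should have to pyramidalise, and it concluded that these costs should push the barrier back up. The forecaster assumed that bond making and bond breaking would be synchronous at a pseudo-tetrahedral C8. It expected both partial bonds to have similar lengths, and it expected N3-C8 to be a little longer than O4-C8. The forecaster judged that the transition state should be central.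

Now we turn to the calculation. Barriers are counted from the minimum at the reactant end of the path; unless something else is named they are given in free energy (low modes after Grimme, 1 atm), in the gas phase, at PBE0-D3(BJ)/def2-TZVP//B3LYP-D3(BJ)/def2-SVP.

We start with how the two structures compare: the calculation has a reaction energy in free energy (low modes after Grimme, 1 atm) between the minima at the two ends of the path at PBE0-D3(BJ)/def2-TZVP//B3LYP-D3(BJ)/def2-SVP in the gas phase that comes to -5.5 kcal/mol. The climb between them is the next question. The calculation gives a barrier of 4.5 kcal/mol in free energy (low modes after Grimme, 1 atm) above the minimum at the reactant end of the path at PBE0-D3(BJ)/def2-TZVP//B3LYP-D3(BJ)/def2-SVP in the gas phase. The blind forecast of 26.0 kcal/mol for the barrier in free energy (low modes after Grimme, 1 atm) above the minimum at the reactant end of the path at PBE0-D3(BJ)/def2-TZVP//B3LYP-D3(BJ)/def2-SVP in the gas phase was 21.5 kcal/mol too high.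

Now to the geometry, beginning with the carbon-oxygen bond that has to break. We find O4-C8 measuring 1.37 Å at the reactant end of the path, then O4-C8 measuring 1.49 Å at the transition state. The forecast of 1.85 Å for O4-C8 was 0.36 Å too long.

Next comes the carbon-nitrogen bond that has to form. The computed path has N3-C8 measuring 1.42 Å at the product end of the path, with N3-C8 measuring 1.90 Å at the transition state. The forecast of 1.95 Å for N3-C8 was 0.05 Å too long, which counts as a hit.

What moves as the molecule crosses the saddle point? The optimised structure has a single imaginary frequency of 302i cm-1. N3-C8 makes up 88% of the stretching of the two forming and breaking bonds in the imaginary mode, and O4-C8 makes up 12% of the stretching of the two forming and breaking bonds in the imaginary mode.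

How far have the bonds come? The charges are IAO charges and the bond orders are of Wiberg's kind, in the IAO basis, at B3LYP-D3(BJ)/def2-SVP. In the reacting pair we see N3-C8 with a bond order of 0.42 at the transition state and O4-C8 with a bond order of 0.76. Along the chain we have C1-C6 with a bond order of 1.20 and C2-O4 with a bond order of 1.20. The same chain also has N3-C1 with a bond order of 1.69 and C6-C2 with a bond order of 1.61. We set a charge of -0.26 e on N3 at the reactant end of the path beside a charge of -0.18 e on N3 at the transition state, and a charge of 0.55 e on C8 at the reactant end of the path beside a charge of 0.52 e on C8 at the transition state. N3-C8 has made 38% of its change in bond order, and O4-C8 has made 25% of its change in bond order. The two forming and breaking bonds have made 31% of their change in bond order on average, with a synchronicity of 0.79 at the transition state. The blind forecast that the transition state would be central does not hold: this is an early transition state.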